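`CCOC(=O)[N-:7]/[N+:8](C)=[N:2]/C.C[CH:6]=[CH2:5]>>CCOC(=O)[N:7]1[N:8](C)[N:2](C)[C@@H:6](C)[CH2:5]1`

`C/[N:2]=[N+:8](\C)[N-:7]C(=O)C(F)(F)F.C[CH:6]=[CH2:5]>>C[N:2]1[N:8](C)[N:7](C(=O)C(F)(F)F)[CH2:5][C@H:6]1C`

The pair shown is made of two reactions of a single class: each time, from left to right as drawn, a 1,3-dipolar cycloaddition of an azimine to an alkene.

One group separates these two drawings: the ethoxycarbonyl member carries an ethoxycarbonyl group on N7, and the trifluoroacetyl member carries a trifluoroacetyl group on that same nitrogen. The left-hand side of each reaction holds two molecules. One is the azimine, a chain of three nitrogens, N7, N8 and N2, with a negative charge drawn on N7, a positive charge on N8 and a methyl group on each of N8 and N2. The other is propene, with its double bond between C6 and C5 and its methyl group on C6. The right-hand side holds one molecule, a five-membered ring of N7, N8, N2, C6 and C5 with no formal charges. Two bonds are new on that side: N2-C6 and N7-C5 form. N2-N8 drops to a single bond, and C6-C5 drops to a single bond. The changed group is bound through its carbonyl carbon to N7, an atom whose bonds change, on both sides of the arrow: at the negative end of the chain on the left, and in the ring next to C5 and N8 on the right. The two groups part company beyond that carbonyl carbon, which bears an ethoxy group in one member and a trifluoromethyl group in the other.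

At neither level is a structure relaxed again: reactants and products stand as optimised at B3LYP-D3(BJ)/def2-SVP; reaction energies are ranked with their signs, the more negative being the lower, and not ranked at 1.0 kcal/mol or less apart; only the level changes; the reaction energies stay electronic and in the gas phase; either member's reaction energy is a difference between the separate, relaxed molecules of the two sides: right-hand side less left-hand side.

At B3LYP-D3(BJ)/def2-SVP the ethoxycarbonyl member shows a reaction energy of -47.3 kcal/mol, the trifluoroacetyl member one of -44.8 kcal/mol; the two differ by 2.5 kcal/mol, with the ethoxycarbonyl member the lower.

The reaction energies at ωB97M-V/def2-TZVP are -49.6 kcal/mol (the ethoxycarbonyl member) and -45.6 kcal/mol (the trifluoroacetyl member): a difference of 4.0 kcal/mol, and the ethoxycarbonyl member lies lower.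

The difference, the trifluoroacetyl member's reaction energy less the ethoxycarbonyl member's, is what a formal exchange would cost or give: the trifluoroacetyl member's reaction forwards together with the ethoxycarbonyl member's backwards.

As the level changes, the ethoxycarbonyl member's reaction energy shifts by -2.3 kcal/mol, the trifluoroacetyl member's by -0.8 kcal/mol; the difference between the two changes by 1.5 kcal/mol, from +2.5 kcal/mol to +4.0 kcal/mol.

For this class the count runs over 300 pairs, which draw on 222 reactions: 0.8 kcal/mol is the median size of a difference's change, 1.4 kcal/mol that of a reaction energy's shift; in eight pairs out of ten the change is 1.4 kcal/mol or less; 235 pairs can be ranked at B3LYP-D3(BJ)/def2-SVP, and at ωB97M-V/def2-TZVP the ranking is unchanged in 214, reversed in none and lost, as too close, in 21; this pair was itself counted for the class.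

If a further pair from the class is to be judged, the difference at B3LYP-D3(BJ)/def2-SVP is kept as the estimate at ωB97M-V/def2-TZVP, with 1.4 kcal/mol either way covering eight cases out of ten; the ranking is kept in 214 of 235 ranked pairs; for a single reaction energy the median shift is 1.4 kcal/mol: above a difference's 0.8 kcal/mol, yet under twice that; the counts compare one setting with the other and give no verdict on either level.

For this pair the rule is off by 1.5 kcal/mol, a miss outside the 1.4 kcal/mol that covers eight pairs in ten; and the ethoxycarbonyl member keeps the lower reaction energy from B3LYP-D3(BJ)/def2-SVP to ωB97M-V/def2-TZVP.

How often such an estimate holds was counted on some computed cases of the class; for further cases it may hold less often.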